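Which bonds have to be made and broken, and between which named atoms, in `[BH3-:5][NH3+:3].C/[N:7]=[CH:1]/c1cc(F)cc(F)c1>>[BH2:5][NH2:3].C[NH:7][CH2:1]c1cc(F)cc(F)c1`?

The step drawn here, read from left to right, is a transfer of two hydrogens from an amine borane to an imine.

H3-N7 and H5-C1 are the new bonds; H3-N3 and B5-H5 are the bonds lost. The molecule on the left, `[BH3-:5][NH3+:3]`, is the amine borane. Its boron B5 and its nitrogen N3 are joined by a single bond, and each of these two atoms bears three hydrogens. As drawn, B5 carries a formal negative charge and N3 a formal positive charge. H5 is one of the three hydrogens on B5, and H3 is one of the three on N3.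

The partner, `C/[N:7]=[CH:1]/c1cc(F)cc(F)c1`, is the imine. Its reacting atoms are the two ends of the double bond C1-N7. N7 bears a methyl group. C1 bears one hydrogen and a benzene ring, and that ring carries two fluorine atoms, both meta to the ring carbon joined to C1.

H5 leaves boron for C1, and H3 leaves N3 for N7: the hydrogen from boron ends on carbon, and the hydrogen from nitrogen ends on nitrogen. C1-N7 drops to a single bond. The methyl group, the benzene ring and its two fluorine atoms keep all their bonds.

In `C[NH:7][CH2:1]c1cc(F)cc(F)c1`, a secondary amine, C1 is now a methylene carbon between the ring and N7, and N7 bears the former H3 beside its methyl group. In `[BH2:5][NH2:3]`, B5 and N3 each bear two hydrogens, and the formal charges are gone.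

Both barriers count from the separated molecules, at B3LYP-D3(BJ)/def2-SVP in the gas phase, with geometries and harmonic frequencies of that level; in this class two molecules meet at the saddle point. Added here is the change in zero-point energy, the energy that a molecule's vibrations keep even at absolute zero. In electronic energy 6.9 kcal/mol, with zero-point energy 5.1 kcal/mol: this reaction's correction comes to -1.8 kcal/mol. 49 reactions counted for the class: a median correction of -1.3 kcal/mol, four in five between -1.9 kcal/mol and -0.8 kcal/mol. A margin of 0.6 kcal/mol around the electronic barrier less 1.3 kcal/mol took in at least four in five of these reactions: keep it for a further reaction. For this reaction the median correction gives 5.6 kcal/mol, the computed barrier 5.1 kcal/mol: a gap of 0.5 kcal/mol, inside the margin. With the geometries unchanged, a better level, ωB97M-V/def2-TZVP, gives this step an electronic barrier of 14.0 kcal/mol.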